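How far have the two carbon-sulfur bonds of this ring stretched by the time the path crosses its transition state? Begin with the step as drawn: `C[C:9]1(C)[C:5](Br)=[CH:2][CH2:3][S:1]1(=O)=O>>C[C:9](C)=[C:5](Br)[CH:2]=[CH2:3].O=[S:1]=O`. The step drawn here, read from left to right, is a cheletropic loss of sulfur dioxide from a 3-sulfolene to a diene.

Read the left-hand structure with me. You have a five-membered ring with sulfur in it. S1 carries two oxygens and is bonded to C9 and C3. C9 carries two methyl groups, C5 carries the bromine, and C3 is a methylene end. C5 and C2 share the double bond of the ring.

Now compare the two sides of the arrow. What has to change? Two bonds break, C9-S1 and C3-S1. C9-C5 rises to a double bond, C2-C3 rises to a double bond, and C5-C2 drops to a single bond.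

That leaves you with several open questions. Does the path stop at an intermediate on the way? The path runs in one stage. So what does the crossing point look like? Start from the reactant, where the optimised structure has C9-S1 at 1.89 Å at the reactant end of the path and C3-S1 at 1.84 Å. The calculation locates a transition state with a single imaginary frequency of 277i cm-1, and its geometry has 2.27 Å for C9-S1 and 2.43 Å for C3-S1 at the transition state. How is the motion shared out over the crossing? C9-S1 makes up 40% of the stretching of the two breaking bonds in the imaginary mode, and C3-S1 makes up 60% of the stretching of the two breaking bonds in the imaginary mode.

Lengths are one measure, but you also want to ask how much bonding remains. By bond order is meant the Wiberg bond order in the IAO basis, by charge the IAO charge, at B3LYP-D3(BJ)/def2-SVP. The transition state has a C9-S1 bond order of 0.35 at the transition state and a C3-S1 bond order of 0.28. And the three carbon-carbon bonds along the ring? Here you find a C9-C5 bond order of 1.28, a C2-C3 bond order of 1.43 and a C5-C2 bond order of 1.47. How far has each breaking bond come? C9-S1 stands at 52% of its change in bond order, and C3-S1 stands at 63% of its change in bond order.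

What happens at the sulfur itself? The calculation has S1 with a charge of 1.88 e at the reactant end of the path, and then S1 with a charge of 1.48 e at the transition state.

Where between reactant and products does all this place the crossing point? On average the two breaking bonds stand at 57% of their change in bond order, and this is a central transition state.

Only now should you ask about the cost. Energies are given in electronic energy at ωB97M-V/def2-TZVP//B3LYP-D3(BJ)/def2-SVP in the gas phase and a barrier is counted from the minimum at the reactant end of the path, unless something else is named. How high is the climb? The step needs a barrier of 37.1 kcal/mol above the minimum at the reactant end of the path, in electronic energy at ωB97M-V/def2-TZVP//B3LYP-D3(BJ)/def2-SVP in the gas phase. And where does it end? It closes with a reaction energy of 12.9 kcal/mol between the minima at the two ends of the path, in electronic energy at ωB97M-V/def2-TZVP//B3LYP-D3(BJ)/def2-SVP in the gas phase.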